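`C[C:9](C)([OH:1])[C@:6](C)(O)[CH:4]=O`

Start with the groups you can read off the drawing. C4 is an aldehyde carbon, with a hydrogen and a doubly bonded oxygen. Its neighbour C6 carries a methyl group and a hydroxyl group, and C9, bonded to C6, carries two methyl groups and the hydroxyl oxygen O1. Here is the step as drawn: `C[C:9](C)([OH:1])[C@:6](C)(O)[CH:4]=O>>C[C:9](C)=[C:6](C)O.O=[CH:4][OH:1]`. A carbon-oxygen bond forms, a carbon-carbon bond breaks, a carbon-oxygen bond breaks and a carbon-carbon single bond becomes a double bond: this pattern the step shares with the other members of its class, steps that start from one molecule, all from two public data sets, all recomputed at one level. Membership goes by the changing bonds and by which of them share an atom, not by what else the molecule bears; the largest member has 10 non-hydrogen atoms. What is the reactant, then? A single aldehyde molecule with a tertiary alcohol at C6, its stereocentre, and a second tertiary alcohol at C9. Which bonds change? C9-O1 breaks, C6-C4 breaks, C4-O1 forms, and C6-C9 rises to a double bond. Which atoms make up the ring at the saddle point? The reacting atoms C4, O1, C9 and C6, a ring of four atoms. And what do you get from the step? Two molecules. C4, now bonded to the hydroxyl oxygen O1, is the carbon of formic acid, `O=[CH:4][OH:1]`. C6 and C9 share the new double bond of the enol `C[C:9](C)=[C:6](C)O`, with C6 bearing its methyl and hydroxyl groups and C9 its two methyl groups. In this class one molecule passes through the saddle point; its barriers here are measured from the minimum at the reactant end of the path, at B3LYP-D3(BJ)/def2-SVP, on that level's own geometries and harmonic frequencies, the gas ideal at 1 atm, 298.15 K. A Gibbs free energy of activation adds to the electronic barrier the changes in zero-point energy, thermal enthalpy and, times minus the temperature, entropy. In electronic energy the barrier is 51.3 kcal/mol, in free energy 49.7 kcal/mol: this step's correction comes to -1.6 kcal/mol. In the 325 steps counted for this class the median correction is -2.8 kcal/mol, four in five from -4.6 kcal/mol to -1.5 kcal/mol; this step's correction lies inside that range. Taking 2.8 kcal/mol off the electronic barrier of each of these steps gave the one in free energy to within 1.8 kcal/mol in at least four cases in five: the margin to keep. What the median correction gives here, 48.5 kcal/mol, misses the computed 49.7 kcal/mol by 1.2 kcal/mol: inside the margin.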